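To the forecaster the two ends of this step should be essentially mirror images of one another: `C[Si:7](C)(C)[C@@H:2]1[CH:4]=[CH:1][C:5](F)=[CH:6]1>>C[Si:7](C)(C)[C@H:4]1[CH:2]=[CH:6][C:5](F)=[CH:1]1`.

The step drawn here, read from left to right, is a [1,5]-sigmatropic shift of a silyl group around a cyclopentadiene ring.

The drawing can be read before anything is calculated. The ring has five carbon atoms. In the reactant the trimethylsilyl group sits on C2, which is joined to C4 and C6 in the ring. The fluorine sits on C5 at both ends of the step. The ring double bonds of the reactant are C4-C1 and C5-C6, and those of the product are C2-C6 and C1-C5. The silyl group ends up on C4, the neighbour of C2. Si7-C2 breaks and Si7-C4 forms. C4-C1 and C5-C6 each drop to a single bond, while C2-C6 and C1-C5 each rise to a double bond.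

What should the top of the path look like? The forecaster reasoned that mirror-image ends should leave no driving force in either direction. It concluded that the transition state should stand midway along the path. It pictured the silicon bridging C2 and C4 symmetrically above the ring.

How long should the two partial bonds to silicon be? The forecaster argued that each should be stretched beyond a normal single bond between silicon and carbon, and that both lengths should be equal by the same near-symmetry.

How high should the climb be? The forecaster reasoned that a large and polarizable silicon atom should use its low-lying empty orbitals to stabilize the bridging arrangement. It thought that this migration should go more easily than a shift of hydrogen or carbon on the same ring. It judged that the remote fluorine should perturb the barrier only slightly.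

Now the geometry of the calculation, beginning with the position of the silicon atom. The atom begins on its old carbon, with an Si7-C2 distance of 1.93 Å at the reactant end of the path. Next comes an Si7-C2 distance of 2.21 Å at the transition state. The forecast of 2.25 Å for Si7-C2 is 0.04 Å longer than the calculated value and counts as a hit. Its new carbon is next, with an Si7-C4 distance of 2.21 Å. The forecast of 2.25 Å for Si7-C4 is 0.04 Å longer than the calculated value and counts as a hit. Set side by side, Si7-C4 at the transition state, 2.21 Å, and Si7-C2, 2.21 Å, are about the same. The path closes with an Si7-C4 distance of 1.94 Å at the product end of the path.

Is the structure between the two ends a true saddle point, and what moves in it? The calculation assigns it a single imaginary frequency of 314i cm-1. Si7-C2 makes up 50% of the stretching of the two forming and breaking bonds in the imaginary mode, and Si7-C4 makes up 50% of the stretching of the two forming and breaking bonds in the imaginary mode.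

The energies are the next question. Energies are given in free energy (harmonic, 1 M) at ωB97M-V/def2-TZVP//B3LYP-D3(BJ)/def2-SVP in the gas phase, unless something else is named, and a barrier is counted from the minimum at the reactant end of the path. Between the two ends the calculation finds a reaction energy of 0.0 kcal/mol in free energy (harmonic, 1 M) between the minima at the two ends of the path at ωB97M-V/def2-TZVP//B3LYP-D3(BJ)/def2-SVP in the gas phase. The climb comes out as a 14.8 kcal/mol barrier in free energy (harmonic, 1 M) above the minimum at the reactant end of the path at ωB97M-V/def2-TZVP//B3LYP-D3(BJ)/def2-SVP in the gas phase. The blind forecast of 15.0 kcal/mol for the barrier in free energy (harmonic, 1 M) above the minimum at the reactant end of the path at ωB97M-V/def2-TZVP//B3LYP-D3(BJ)/def2-SVP in the gas phase lies 0.2 kcal/mol over the calculated value and counts as a hit.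

The electrons remain to be followed. The bond orders are of Wiberg's kind, in the IAO basis and the charges are IAO charges, at B3LYP-D3(BJ)/def2-SVP. The two bonds to silicon show an Si7-C2 bond order of 0.38 at the transition state and an Si7-C4 bond order of 0.38. One pair of ring bonds shows a C2-C6 bond order of 1.34 and a C4-C1 bond order of 1.34. The other pair shows a C1-C5 bond order of 1.40 and a C5-C6 bond order of 1.40.

What happens to the charges on the atoms involved? The two ring carbons start from C2 with a charge of -0.35 e at the reactant end of the path and C4 with a charge of -0.14 e. Next come C2 with a charge of -0.23 e at the transition state and C4 with a charge of -0.23 e. The migrating atom appears as Si7 with a charge of 1.12 e at the reactant end of the path, and then as Si7 with a charge of 1.13 e at the transition state.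

How far has each bond come at the top of the path? Si7-C2 stands at 52% of its change in bond order, and Si7-C4 stands at 48% of its change in bond order. On average the two forming and breaking bonds stand at 50% of their change in bond order. The pair has a synchronicity of 0.96 at the transition state. Along the path the bonds change in one stage, and along the path Si7-C2 and Si7-C4 change together. At the transition state, Si7-C2 and Si7-C4 are about equally far along. The blind forecast that the transition state would be central holds: the transition state is central.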